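`O=[N+]([O-])c1cccc(C[CH:5]=[O+:8][BH3-:7])c1`

Two bonds to settle. H7-C5 has to form and B7-H7 has to break. Here is the step as drawn: `O=[N+]([O-])c1cccc(C[CH:5]=[O+:8][BH3-:7])c1>>O=[N+]([O-])c1cccc(C[CH2:5][O:8][BH2:7])c1`. The step drawn here, read from left to right, is a hydride shift from boron to carbon in the Lewis adduct of a borane and a carbonyl compound.

I read the left side. B7 carries H7 and two further hydrogens, and it is joined to O8. O8 has a formal plus charge and B7 a formal minus charge. C5 is double-bonded to O8. C5 also bears one hydrogen of its own and a methylene link to the ring. The ring has six carbon atoms and also carries the nitro group.

Now the right side. C5 holds the former H7 and its own hydrogen. C5-O8 drops to a single bond. B7 keeps two hydrogens and stays joined to O8. O8 and B7 carry no formal charge here. The ring and the nitro group are drawn alike on both sides.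

So H7 has to pass from B7 to C5, and both of those atoms are bonded to O8. That is the whole drawn change, and I commit to it. I keep four atoms in view from here on: C5, O8, B7 and H7.

Now I want numbers on that passage. Energies are given in electronic energy at B3LYP-D3(BJ)/def2-SVP in the gas phase, unless something else is named, and a barrier is counted from the minimum at the reactant end of the path. Bond orders are Wiberg bond orders in the IAO basis and charges are IAO charges.

Where does the transition state lie? The transition state comes at 0% of the stretch of the path in which the bonds change.

How high is the climb to it? The calculation finds a barrier in electronic energy above the minimum at the reactant end of the path at B3LYP-D3(BJ)/def2-SVP in the gas phase that comes to 14.6 kcal/mol. Beside it stands a barrier in electronic energy above the minimum at the reactant end of the path at ωB97M-V/def2-TZVP//B3LYP-D3(BJ)/def2-SVP in the gas phase that comes to 13.1 kcal/mol.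

How much of the bond change is done at the transition state? The two forming and breaking bonds have made 5% of their change in bond order at the transition state, on average: by that measure (under 40% early, over 60% late) it is early; where it lies on the way, in per cent of the stretch, is another measure. The path has a single stage.

I walk the path now, and I look at H7 and its two partners, B7 and C5. In the calculation, 2% into the stretch of the path in which the bonds change, the electronic energy at B3LYP-D3(BJ)/def2-SVP in the gas phase stands at 14.6 kcal/mol above the minimum at the reactant end of the path; H7-C5 is 2.10 Å long (bond order 0.06), B7-H7 is 1.24 Å long (0.88).

What do H7-C5 and B7-H7 look like towards the close of the stretch? On the computed path, 99% into that stretch the energy stands at -16.4 kcal/mol; H7-C5 is 1.12 Å long (bond order 0.88), B7-H7 is 2.01 Å long (0.04).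

The point at 99% of that stretch is not the path's end: its energy stands 24.5 kcal/mol above the minimum at the product end of the path. The step carries a reaction energy of -40.9 kcal/mol in electronic energy between the minima at the two ends of the path at B3LYP-D3(BJ)/def2-SVP in the gas phase.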